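Let us read the groups around the reacting atoms in `[C@H]1(C(OC)=O)N(C([C:3](NC(=O)c2nc(sc2)-c2cccnc2)=[CH2:8])=O)CCC1.F[C:9](F)F>>n1c(C(=O)N[C:3]([CH2:8][C:9](F)(F)F)C(N2[C@H](C(OC)=O)CCC2)=O)csc1-c1cnccc1`. C8 is the methylene end of the alkene and carries two hydrogen atoms. C3, the other alkene carbon, bears an amide nitrogen and the carbonyl group of a second amide. Further out, that nitrogen on C3 leads through its own carbonyl group to a thiazole ring with a pyridine ring attached, and the second amide holds a ring with a methyl ester group on it. C9, the radical carbon of the partner, carries three fluorine atoms.

As drawn, the step is an attack of a carbon radical on the unsubstituted end of an alkene that bears a carbonyl group.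

What has to change? C8-C9 forms, and C8-C3 becomes single. In the product as we draw it, C3 carries the unpaired electron, between its amide nitrogen and its carbonyl group.

So we have three questions on the board. At the transition state, how far apart are C8 and C9? How much has C8-C3 stretched there? And how high is the barrier?

The saddle point has C8-C9 measuring 2.51 Å at the saddle point and C8-C3 at 1.34 Å at the saddle. On the reactant side we read C8-C3 at 1.33 Å at the reactant end of the path. On the product side the calculation gives C8-C9 measuring 1.52 Å at the path's end and C8-C3 at 1.49 Å at the end of the path.

Now the energies: the zero is the complex of the two partners, in gas-phase electronic energy. Both energies and geometries stem from a neural network potential named OrbMol v2. The calculation gives this addition a 2.8 kcal/mol barrier. The barrier starts from one arrangement and conformer of the partners, and a lower one is not ruled out.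

And where does the step finish? Here we have a -43.5 kcal/mol reaction energy between the minima at either end. The potential imitates ωB97M-V in def2-TZVPD.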